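Which groups sit next to the copper, and how steep is the climb for this aryl iodide?

Take the whole step first: `COc1ccc(-c2c(C)c3c[c:1]([I:4])ccc3oc2=S)cc1OC.[Cu:2]<-1([N:3]2CCCC2=O)<-[n]2c(-c3[n]1ccc(C(C)(C)C)c3)cc(C(C)(C)C)cc2>>[Cu:2]<-1([N:3]2C(CCC2)=O)([I:4])(<-[n]2c(-c3[n]1ccc(C(C)(C)C)c3)cc(cc2)C(C)(C)C)[c:1]1cc2c(oc(=S)c(-c3ccc(c(c3)OC)OC)c2C)cc1`

At the start Cu2 holds di-tert-butylbipyridine and a deprotonated pyrrolidinone. N3 belongs to a five-membered lactam ring, and each pyridine ring of the bipyridine carries a tert-butyl group. In the drawing an arrow marks a bond for which the ligand gives both electrons. The two drawn molecules lie together as one complex at the start. Now read the partner: C1 carries I4 on a benzene ring fused to a pyran ring, and that pyran ring holds a thione, a methyl group and a dimethoxyphenyl group. The aryl halide is not yet bound to Cu2 at the start, and its approach is part of the climb. What happens here is the cleavage of an aryl-halogen bond at a neutral copper complex, an oxidative addition. As drawn, Cu2-C1 and Cu2-I4 form, and C1-I4 breaks. Energies and structures were computed with OrbMol v2, a neural network potential. All three points were computed with paired spins, as a singlet.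

The forecaster saw the structures, the type of step, the method and a remark on the start, but no number. It took Cu2 as an electron-rich, bent monovalent centre, with the anionic N3 as the strong donor beside neutral pyridine nitrogens, and judged it a fair nucleophile. Yet copper resists the trivalent state, its d shell being contracted and tightly held, and the forecaster therefore looked for a slow, uphill step. The tert-butyl groups seemed too remote to matter much, whereas the amidate at N3 was read as the main activator, raising the filled metal orbitals and later stabilising the oxidised metal. The electron-poor thione-bearing ring was thought to lower the antibonding orbital of C1-I4 and help back-donation from Cu2, and that weak bond to iodine pointed to a substantial but not extreme barrier. The forecaster pictured a concerted path through one saddle point shared by Cu2, C1 and I4, with the aryl carbon attaching early and tightly while iodine was still departing. The crowded trivalent product gained strong new bonds but paid for the oxidation, and it was placed moderately above the start, with a low barrier back.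

Now the calculation. OrbMol v2 approximates ωB97M-V/def2-TZVPD; a small network trained at that level on like steps corrected the electronic energies. The climb comes first. Barriers count from the first minimum, as gas-phase electronic energy, where nothing else is named. The path passes a saddle point 24.2 kcal/mol above the start in electronic energy. The start is one located arrangement of the partners, in one conformer, which need not be the lowest. The guess for the barrier in electronic energy, 26.0 kcal/mol, ended up 1.8 kcal/mol too high. The same step carries an activation barrier of 24.0 kcal/mol in free energy (298 K, one atmosphere, low modes treated after Grimme). The correction enters the electronic energy only, and the thermal terms are the potential's own. The electronic energies hold no zero-point energy.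

Next comes the product. The second minimum sits 22.1 kcal/mol above the first in electronic energy. In free energy at 298 K the end lies at 20.9 kcal/mol against the start. On the end minus the start in electronic energy the forecaster offered 7.0 kcal/mol, which is 15.1 kcal/mol too low. The product sits behind a return barrier of 2.1 kcal/mol in electronic energy. One barrier of the step, forward or back, is near the method's error.

Last comes the geometry. At the outset C1-I4 is 2.09 Å, at the top 2.47 Å, at the finish 3.10 Å. On C1-I4 in the transition structure the forecaster named 2.36 Å, which is 0.11 Å too short. Cu2-C1 moves from 2.02 Å at the top to 1.91 Å at the finish. The guess for Cu2-C1 in the transition state, 2.03 Å, proved 0.01 Å too long. Cu2-I4 is 2.49 Å both at the top and at the finish. The angle C1-Cu2-I4 moves from 66° at the top to 89° at the finish. At the top Cu2-N3 is 1.99 Å, at the finish 1.91 Å. This is one step of the cycle, from a complex treated as formed. Copper holds one nitrogen of the chelating ligand only loosely at the end of this step.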